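The alcohol `[OH:1][CH2:5]C(F)F` has a difluoromethyl group right next to C5, and C5 itself carries H5 and O1, which bears H1. Its partner `C[C:8](=[O:3])c1ncco1` has C8 as the carbonyl carbon, double-bonded to O3, with a methyl group on one side and an oxazole ring on the other. That ring is joined to C8 through its carbon between nitrogen and oxygen. Drawn out with labels, the reaction is `FC(F)[CH2:5][OH:1].C[C:8](c1ncco1)=[O:3]>>FC(F)[CH:5]=[O:1].C[C@@H:8](c1ncco1)[OH:3]`. As drawn, from left to right, this step is an uncatalysed transfer of two hydrogens from an alcohol to a carbonyl group.

Reading across the arrow, H5 leaves C5 and H1 leaves O1, so H5-C5 and O1-H1 break. H5-C8 forms on the carbonyl carbon and H1-O3 forms on the carbonyl oxygen. C5-O1 rises to a double bond, and C8-O3 drops to a single bond. The two molecules on the right are `O=CC(F)F` and `C[C@H](O)c1ncco1`.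

The forecaster reasoned that the two fluorines next to C5 would make it a poor source of hydride. The forecaster expected the oxazole ring to make C8 a keen acceptor. The forecaster judged the barrier from that pull in two directions and from the absence of any catalyst. The forecaster expected the overall change to cost some energy, so the transition state should be late. The forecaster thought H1 the more mobile hydrogen, since it would only slide between two oxygens. The forecaster concluded that the O1-H1 change should run ahead of the H5-C8 change. The forecaster pictured a single stage for the whole path.

Now to the path itself. Unless the sentence names something else, read every energy as electronic energy at B3LYP-D3(BJ)/def2-SVP in the gas phase and every barrier as measured from the complex of the two partners. By bond order is meant the Wiberg bond order in the IAO basis. Watch H5 and H1: the point at 4% of the stretch of the path in which the bonds change has an electronic energy at B3LYP-D3(BJ)/def2-SVP in the gas phase of 9.2 kcal/mol above the complex of the two partners, with 1.99 Å for H5-C8 (bond order 0.03), 1.62 Å for H1-O3 (0.11), 1.10 Å for H5-C5 (0.90), 0.98 Å for O1-H1 (0.76).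

Where does the transition state lie? The transition state lies at 48% of the stretch of the path in which the bonds change. In the calculation the saddle point carries a barrier of 40.6 kcal/mol above the complex of the two partners, in electronic energy at ωB97M-V/def2-TZVP//B3LYP-D3(BJ)/def2-SVP in the gas phase. The path's own barrier is a barrier of 34.9 kcal/mol above the complex of the two partners, in electronic energy at B3LYP-D3(BJ)/def2-SVP in the gas phase. The blind forecast of 40.0 kcal/mol for the barrier in electronic energy above the complex of the two partners at B3LYP-D3(BJ)/def2-SVP in the gas phase came out 5.1 kcal/mol too high.

How far have the bonds come there? The blind forecast that the transition state would be late does not hold: judged by how far the bond changes have come at the transition state, 56% on average (under 40% early, over 60% late), the transition state is central; the per cent of the stretch says where it lies on the way, which is another measure.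

Do the bonds change together or one after the other? The blind forecast that O1-H1 would change before H5-C8 along the path has the numbers leaning in its favour: they put O1-H1 ahead, though not by enough on every measure for a firm call. O1-H1 reaches half of its change at 43% of the stretch of the path in which the bonds change, and H5-C8 reaches half of its change at 49% of that stretch. As for the shape of the profile, the blind forecast that the path would run in one stage holds: the path runs in one stage.

Once more, watch H5 and H1: the point at 49% of the stretch of the path in which the bonds change has an electronic energy at B3LYP-D3(BJ)/def2-SVP in the gas phase of 34.8 kcal/mol above the complex of the two partners, with 1.34 Å for H5-C8 (bond order 0.47), 1.08 Å for H1-O3 (0.57), 1.36 Å for H5-C5 (0.43), 1.33 Å for O1-H1 (0.30). The point at 49% of that stretch is not the path's end: its energy stands 23.5 kcal/mol above the minimum at the product end of the path. The calculation finds an 11.3 kcal/mol reaction energy between the minima at the two ends of the path, in electronic energy at B3LYP-D3(BJ)/def2-SVP in the gas phase.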